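`O=[C:8]=[CH2:9].O=[CH:2]NO`

The ring of four atoms at the saddle point, made of C8, C9, C2 and H2, is where the bonds change in `O=[C:8]=[CH2:9].O=[CH:2]NO>>O=[CH:8][CH2:9][C:2](=O)NO`. Sorted by what happens to the bonds, this step stands with steps that start from two molecules, from a public data set, recomputed at one level, in which likewise a carbon-carbon bond forms, a carbon-hydrogen bond forms, a carbon-hydrogen bond breaks and a carbon-carbon double bond becomes a single bond. For the class it counts which bonds change and which of them share an atom, nothing else in the molecules; no member has more than 10 non-hydrogen atoms.

One molecule, `O=[C:8]=[CH2:9]`, is ketene. Its central carbon C8 carries a doubly bonded oxygen and no hydrogen, and is double-bonded to C9, a methylene end with two hydrogens. The other molecule, `O=[CH:2]NO`, is formamide with a hydroxyl group on its nitrogen. Its carbon C2 bears a doubly bonded oxygen, that nitrogen and one hydrogen, H2, the only hydrogen on any carbon of this molecule. The nitrogen bears one hydrogen of its own beside the hydroxyl group.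

The C2-H2 bond breaks, and H2 ends up on the central carbon of ketene as the C8-H2 bond forms. In the same step the C9-C2 bond forms, linking the methylene end of ketene to the formyl carbon. C9-C8 drops to a single bond. The product is `O=[CH:8][CH2:9][C:2](=O)NO`, an open chain of three carbons with the new C9-C2 bond in it. C8 is now an aldehyde carbon bearing the former H2, C9 is a methylene between two carbonyl carbons, and C2 is an amide carbon with no hydrogen on it.

One level throughout, B3LYP-D3(BJ)/def2-SVP, geometries and harmonic frequencies included; 298.15 K, ideal gases at 1 atm each; in this class two molecules meet at the saddle point; each barrier is taken from the separated molecules. Three terms lead from the electronic barrier to the free energy of activation: zero-point energy, thermal enthalpy, and minus the temperature times the entropy, each as a change. In free energy the barrier of this step reads 64.1 kcal/mol, in electronic energy 51.8 kcal/mol: they differ by the correction, +12.3 kcal/mol. At the saddle point the two partners travel and tumble as one body; the free motion that is lost shows in the entropy term, +12.9 kcal/mol by itself. Four in five of 72 counted steps of the class show a correction from +10.0 kcal/mol to +14.5 kcal/mol, median +12.5 kcal/mol; this step's correction lies inside that range. With only the electronic barrier of a further step in hand: add 12.5 kcal/mol, keep 2.5 kcal/mol as margin; at least four of five counted steps lay inside. On this step the rule predicts 64.3 kcal/mol, the calculation finds 64.1 kcal/mol, 0.2 kcal/mol away, inside the margin.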